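Start with what the forecaster could see, and what was hidden. It had the two drawn structures, the bonds that change, the method and the medium. It had no energy, no distance and no bond order from the calculation.

You can read the same drawings yourself. The reactant is `C[C:7](C)([O:5]O)[CH:6]=[O:8]`. C7 carries two methyl groups, the hydroperoxy group through O5, and the aldehyde carbon C6, which is doubly bonded to O8. The product is `C[C:7]1(C)[O:8][C@@H:6]1[O:5]O`. There C7, O8 and C6 make a three-membered ring, and the hydroperoxy group now sits on C6. What has to happen? C7-O5 breaks. C6-O5 forms. C7-O8 forms, closing the ring. C6-O8 drops to a single bond. All of this takes place within one molecule, with no partner.

How did the forecaster get from there to numbers? The forecaster pictured O5 sliding across from C7 to C6 in a bridged arrangement. It reasoned that the two methyl groups on C7 would help that carbon tolerate positive charge as O5 leaves. It thought that the outer oxygen of the hydroperoxy group would make O5 a weaker attacker on C6. The forecaster argued that giving up the carbonyl pi bond while building a small ring should be costly, and it expected the barrier to stay below the cost of splitting the oxygen-oxygen bond. For the geometry, the forecaster pictured O5 bridging almost symmetrically, so that C7-O5 and C6-O5 would be stretched to like distances. The forecaster assumed that bond making and bond breaking would balance and that the step would be roughly thermoneutral, so it expected a central transition state.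

Now to the optimised saddle point, where the reacting atoms form a ring of four atoms and the vibrational analysis has a single imaginary frequency of 320i cm-1. Where is O5 relative to the aldehyde carbon? The structure has a C6-O5 distance of 1.52 Å at the transition state, set against a C6-O5 distance of 1.39 Å at the product end of the path. On this distance, the blind forecast of 1.90 Å for C6-O5 at the transition state came out 0.38 Å too long. And the bond that O5 is leaving? It starts with a C7-O5 distance of 1.42 Å at the reactant end of the path, and the saddle point shows a C7-O5 distance of 2.35 Å at the transition state. The forecast of 1.88 Å for C7-O5 came out 0.47 Å too short. The ring-closing contact is the remaining one, and here C7-O8 at the transition state, 2.26 Å, is shorter than C7-O5, 2.35 Å.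

Lengths are one measure; how far has each bond changed? A word on definitions: bond orders are Wiberg bond orders in the IAO basis and charges are IAO charges, at B3LYP-D3(BJ)/def2-SVP. By that measure C6-O5 stands at 74% of its change in bond order at the transition state, and C7-O5 stands at 85% of its change in bond order. For the ring closure, C7-O8 stands at 25% of its change in bond order. The carbonyl bond shows a C6-O8 bond order of 1.25. You can follow its oxygen through the charges as well: the calculation puts -0.36 e on O8 at the reactant end of the path and -0.61 e on O8 at the transition state. Over the whole set, the three forming and breaking bonds have made 62% of their change in bond order on average. That brings you to the place of the saddle point on the path: the blind forecast that the transition state would be central does not hold: this is a late transition state.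

What remains is the height. The convention comes before any energy: barriers are counted from the minimum at the reactant end of the path; unless something else is named they are given in electronic energy, in the gas phase, at ωB97M-V/def2-TZVP//B3LYP-D3(BJ)/def2-SVP. Between the two ends, the computed path has a reaction energy of 18.6 kcal/mol in electronic energy between the minima at the two ends of the path at ωB97M-V/def2-TZVP//B3LYP-D3(BJ)/def2-SVP in the gas phase. At this level the step is more uphill than the roughly thermoneutral one that the forecaster expected. The climb to the saddle point is a barrier in electronic energy above the minimum at the reactant end of the path at ωB97M-V/def2-TZVP//B3LYP-D3(BJ)/def2-SVP in the gas phase that comes to 61.5 kcal/mol. As for the height, the blind forecast of 41.0 kcal/mol for the barrier in electronic energy above the minimum at the reactant end of the path at ωB97M-V/def2-TZVP//B3LYP-D3(BJ)/def2-SVP in the gas phase came out 20.5 kcal/mol too low.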